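`CC(=O)[CH:5]=[N+:9]=[N-:6].CC[CH:4]=[C:2](C)C`

Five atoms make the ring in which the bonds change: C5, N9 and N6 from `CC(=O)[CH:5]=[N+:9]=[N-:6]`, and C4 and C2 from `CC[CH:4]=[C:2](C)C`. I write the reaction down once, as path 1 draws it: `CC(=O)[CH:5]=[N+:9]=[N-:6].CC[CH:4]=[C:2](C)C>>CC[C@@H:4]1[C@@H:5](C(C)=O)[N:9]=[N:6][C:2]1(C)C`. Now I read the partners. C5 carries a hydrogen and the carbonyl group. N9 sits in the middle of the chain, and N6 is its other end. C4 carries a hydrogen and an ethyl group, C2 two methyl groups.

The chain has two ends and the double bond has two ends, so they can meet in two ways. Paths 1 and 2 join C5 to C4 and N6 to C2. Paths 3 and 4 join C5 to C2 and N6 to C4. On every path two bonds form, and C5-N9 and C4-C2 each drop to a single bond.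

Each way of joining splits again. Path 1 ends at `CC[C@@H:4]1[C@@H:5](C(C)=O)[N:9]=[N:6][C:2]1(C)C` and path 2 at `CC[C@@H:4]1[C@H:5](C(C)=O)[N:9]=[N:6][C:2]1(C)C`. I compare the two drawings, and they differ in the configuration at C5. Path 4 ends at `CC[C@H:4]1[N:6]=[N:9][C@@H:5](C(C)=O)[C:2]1(C)C` and path 3 at `CC[C@H:4]1[N:6]=[N:9][C@H:5](C(C)=O)[C:2]1(C)C`, and that pair splits at C5 too.

That leaves me with open questions. How high is each barrier? Does one path stand apart from the others? Do the two ways of joining differ, or the two configurations at C5?

Geometry comes next, and I fix my measure for it: bond orders are Wiberg bond orders in the IAO basis, at B3LYP-D3(BJ)/def2-SVP.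

I start with path 1. Its saddle point has lengths of 2.27 Å for C5-C4 and 2.19 Å for N6-C2 at the transition state of path 1. The two forming bonds have made 35% of their change in bond order on average, with a synchronicity of 0.99 at the transition state of path 1. The carbonyl group on C5 is s-trans here, and I find that shape on the other three paths as well.

I take path 4 now, the other way of joining. Its optimised structure shows lengths of 2.28 Å for C5-C2 and 2.16 Å for N6-C4 at the transition state of path 4. The two forming bonds have made 36% of their change in bond order on average, with a synchronicity of 0.97 at the transition state of path 4.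

Now path 2, the partner of path 1 at C5. Here I read lengths of 2.28 Å for C5-C4 and 2.17 Å for N6-C2 at the transition state of path 2. The two forming bonds have made 35% of their change in bond order on average, with a synchronicity of 0.99 at the transition state of path 2.

Path 3 remains. Its saddle point has lengths of 2.28 Å for C5-C2 and 2.15 Å for N6-C4 at the transition state of path 3. The two forming bonds have made 37% of their change in bond order on average, with a synchronicity of 0.96 at the transition state of path 3.

Now the energies: here the level is ωB97M-V/def2-TZVP//B3LYP-D3(BJ)/def2-SVP in the gas phase, energies are told in electronic energy and a barrier is measured from the separated molecules, save where something else is named. Path 1 has a 20.1 kcal/mol barrier in electronic energy above the separated molecules at ωB97M-V/def2-TZVP//B3LYP-D3(BJ)/def2-SVP in the gas phase on path 1. Path 4 has a 21.6 kcal/mol barrier in electronic energy above the separated molecules at ωB97M-V/def2-TZVP//B3LYP-D3(BJ)/def2-SVP in the gas phase on path 4. Path 2 has a 20.7 kcal/mol barrier in electronic energy above the separated molecules at ωB97M-V/def2-TZVP//B3LYP-D3(BJ)/def2-SVP in the gas phase on path 2. Path 3 has a 21.5 kcal/mol barrier in electronic energy above the separated molecules at ωB97M-V/def2-TZVP//B3LYP-D3(BJ)/def2-SVP in the gas phase on path 3.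

I set the pairs side by side, beginning with the two paths that share their joining. For these, the barrier in electronic energy above the separated molecules at ωB97M-V/def2-TZVP//B3LYP-D3(BJ)/def2-SVP in the gas phase of path 1 and that of path 2 lie 0.6 kcal/mol apart, which counts as about the same. I commit to the verdict on that pair: path 1 and path 2 lie too close to name a winner.

Next I hold path 3 against path 1. Here going from path 3 to path 1 lowers the barrier in electronic energy above the separated molecules at ωB97M-V/def2-TZVP//B3LYP-D3(BJ)/def2-SVP in the gas phase by 1.4 kcal/mol, from 21.5 kcal/mol to 20.1 kcal/mol. I do the same for path 4. Here going from path 4 to path 1 lowers the barrier in electronic energy above the separated molecules at ωB97M-V/def2-TZVP//B3LYP-D3(BJ)/def2-SVP in the gas phase by 1.5 kcal/mol, from 21.6 kcal/mol to 20.1 kcal/mol. Across all four I note a range of 1.5 kcal/mol between the lowest and the highest value of the barrier in electronic energy above the separated molecules at ωB97M-V/def2-TZVP//B3LYP-D3(BJ)/def2-SVP in the gas phase in the series. For the pair with the other joining, the barrier in electronic energy above the separated molecules at ωB97M-V/def2-TZVP//B3LYP-D3(BJ)/def2-SVP in the gas phase on path 3, 21.5 kcal/mol, and that on path 4, 21.6 kcal/mol, are about the same.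

What tells the saddle points apart? I go to the new bonds, one path at a time. C5-C4 and N6-C2 are about equally far along at the transition state of path 1. N6-C4 and C5-C2 are about equally far along at the transition state of path 4. At the transition state of path 2, C5-C4 and N6-C2 are about equally far along. At the transition state of path 3, N6-C4 and C5-C2 are about equally far along.

Where on the path do these structures stand? The transition state is early in all four paths.

One question is left: what separates the two sides of each equation? In rising order of the reaction energy in electronic energy between the separate, relaxed molecules of the two sides at ωB97M-V/def2-TZVP//B3LYP-D3(BJ)/def2-SVP in the gas phase: path 1, -34.5 kcal/mol; path 4, -32.4 kcal/mol, and path 2, -32.1 kcal/mol, and path 3, -31.5 kcal/mol, about the same.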